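I start with the drawing. The step as drawn is `N#C[C:6]1=[CH:8][CH:4]=[CH:2]CC1.C[C:7]#[C:5]C#N>>C[C:7]1=[C:5](C#N)[C@@H:2]2CC[C@@:6]1(C#N)[CH:8]=[CH:4]2`. C6 carries a cyano group and has a ring methylene beside it. C2 carries a hydrogen and also has a ring methylene beside it. On the other partner, C7 carries a methyl group and C5 carries a cyano group. The diene runs from C6 through C8 and C4 to C2, inside a ring of six carbons. Two bonds must form: C6-C7 forms, and C2-C5 forms. The drawing also commits me to this: C8-C4 rises to a double bond, C6-C8 and C4-C2 each drop to a single bond, and C7-C5 goes from triple to double. As drawn, from left to right, this step is a Diels-Alder reaction with an alkyne as the dienophile.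

In the calculation, the reacting atoms at the saddle point form a ring of six atoms. That saddle point and the minima on both sides were optimised at B3LYP-D3(BJ)/def2-SVP. Every other level is a single point on those geometries. So I have three questions. How high is the barrier? What does each of the five other levels give for it? How far does each of those numbers stand from the one at the geometry's own level? The level here is B3LYP-D3(BJ)/def2-SVP in the gas phase and the kind of energy electronic energy, save where another is named; a barrier is measured from the separated molecules.

I begin with the geometry's own level, where the calculation gives an 18.0 kcal/mol barrier above the separated molecules, in electronic energy at B3LYP-D3(BJ)/def2-SVP in the gas phase. My next entry is a 29.3 kcal/mol barrier above the separated molecules, in electronic energy at B3LYP/def2-SVP//B3LYP-D3(BJ)/def2-SVP in the gas phase. Then I write down a 17.0 kcal/mol barrier above the separated molecules, in electronic energy at B3LYP-D3(BJ)/6-31G(d)//B3LYP-D3(BJ)/def2-SVP in the gas phase. The next single point yields a 20.6 kcal/mol barrier above the separated molecules, in electronic energy at B3LYP-D3(BJ)/def2-TZVP//B3LYP-D3(BJ)/def2-SVP in the gas phase. I move on and find a 16.4 kcal/mol barrier above the separated molecules, in electronic energy at PBE0-D3(BJ)/def2-SVP//B3LYP-D3(BJ)/def2-SVP in the gas phase. My last entry is a 23.8 kcal/mol barrier above the separated molecules, in electronic energy at ωB97X-D/6-311+G(d,p)//B3LYP-D3(BJ)/def2-SVP in the gas phase.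

Now the two ends of the step, in the same order. The calculation has a reaction energy of -44.4 kcal/mol between the separate, relaxed molecules of the two sides, in electronic energy at B3LYP-D3(BJ)/def2-SVP in the gas phase. Next comes a reaction energy of -33.5 kcal/mol between the separate, relaxed molecules of the two sides, in electronic energy at B3LYP/def2-SVP//B3LYP-D3(BJ)/def2-SVP in the gas phase. I note a reaction energy of -44.8 kcal/mol between the separate, relaxed molecules of the two sides, in electronic energy at B3LYP-D3(BJ)/6-31G(d)//B3LYP-D3(BJ)/def2-SVP in the gas phase, and beside it a reaction energy of -38.5 kcal/mol between the separate, relaxed molecules of the two sides, in electronic energy at B3LYP-D3(BJ)/def2-TZVP//B3LYP-D3(BJ)/def2-SVP in the gas phase. I also note a reaction energy of -54.6 kcal/mol between the separate, relaxed molecules of the two sides, in electronic energy at PBE0-D3(BJ)/def2-SVP//B3LYP-D3(BJ)/def2-SVP in the gas phase, and beside it a reaction energy of -47.6 kcal/mol between the separate, relaxed molecules of the two sides, in electronic energy at ωB97X-D/6-311+G(d,p)//B3LYP-D3(BJ)/def2-SVP in the gas phase.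

Now I set each barrier against the one at the geometry's own level, keeping that order. To begin, going from B3LYP-D3(BJ)/def2-SVP to B3LYP/def2-SVP//B3LYP-D3(BJ)/def2-SVP, in electronic energy in the gas phase, raises the barrier, counted from the separated molecules, by 11.3 kcal/mol. For the next entry, going from B3LYP-D3(BJ)/def2-SVP to B3LYP-D3(BJ)/6-31G(d)//B3LYP-D3(BJ)/def2-SVP, in electronic energy in the gas phase, moves the barrier, counted from the separated molecules, by 1.0 kcal/mol, which counts as about the same. On the third line of my notes, going from B3LYP-D3(BJ)/def2-SVP to B3LYP-D3(BJ)/def2-TZVP//B3LYP-D3(BJ)/def2-SVP, in electronic energy in the gas phase, raises the barrier, counted from the separated molecules, by 2.6 kcal/mol. On the fourth, going from B3LYP-D3(BJ)/def2-SVP to PBE0-D3(BJ)/def2-SVP//B3LYP-D3(BJ)/def2-SVP, in electronic energy in the gas phase, lowers the barrier, counted from the separated molecules, by 1.6 kcal/mol. And on the fifth, going from B3LYP-D3(BJ)/def2-SVP to ωB97X-D/6-311+G(d,p)//B3LYP-D3(BJ)/def2-SVP, in electronic energy in the gas phase, raises the barrier, counted from the separated molecules, by 5.8 kcal/mol.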